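`COC(=O)[N:5]=[N+:2]=[N-:7].O=C[CH:8]=[CH2:9]`

How high is the barrier of this step, and which of its several numbers does the word barrier mean? The ester group sits on N5, one end of the azide chain N5, N2, N7, and the aldehyde group sits on C8, one end of the double bond C8-C9. The reaction as drawn is `COC(=O)[N:5]=[N+:2]=[N-:7].O=C[CH:8]=[CH2:9]>>COC(=O)[N:5]1[N:2]=[N:7][CH2:9][C@@H:8]1C=O`. The new bonds are N5-C8 and N7-C9.

The step drawn here, read from left to right, is a 1,3-dipolar cycloaddition of an azide to an alkene.

The forecaster reasoned that both new sigma bonds would replace pi bonding, so the step should run downhill. It reasoned that the azide would lose much of its delocalization energy, and that the new nitrogen-nitrogen double bond would be worth less than the pi bonds spent. The forecaster thought that neither end would be strongly nucleophilic, since the ester group should withdraw electron density from the dipole and the aldehyde should withdraw it from the dipolarophile. It expected the barrier of an azide adding to an electron-poor alkene without strong donor-acceptor pairing.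

For everything below, energies are given in electronic energy at ωB97M-V/def2-TZVP//B3LYP-D3(BJ)/def2-SVP in the gas phase and a barrier is counted from the separated molecules, unless something else is named. The calculation finds a barrier of 21.4 kcal/mol at ωB97M-V/def2-TZVP//B3LYP-D3(BJ)/def2-SVP in the gas phase, in electronic energy, above the separated molecules. The blind forecast of 20.0 kcal/mol for the barrier in electronic energy above the separated molecules at ωB97M-V/def2-TZVP//B3LYP-D3(BJ)/def2-SVP in the gas phase proved 1.4 kcal/mol too low, which counts as a hit.

Now the kind of energy changes, one step at a time. With zero-point energy included, the step has a barrier of 22.4 kcal/mol at ωB97M-V/def2-TZVP//B3LYP-D3(BJ)/def2-SVP in the gas phase, in electronic energy with zero-point energy, above the separated molecules. Enthalpy brings a barrier of 21.9 kcal/mol at ωB97M-V/def2-TZVP//B3LYP-D3(BJ)/def2-SVP in the gas phase, in enthalpy, above the separated molecules. Free energy then stands at a barrier of 34.2 kcal/mol at ωB97M-V/def2-TZVP//B3LYP-D3(BJ)/def2-SVP in the gas phase, in free energy (harmonic, 1 atm), above the separated molecules. Treating the low modes after Grimme gives a barrier of 35.1 kcal/mol at ωB97M-V/def2-TZVP//B3LYP-D3(BJ)/def2-SVP in the gas phase, in free energy (low modes after Grimme, 1 atm), above the separated molecules.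

For dissolved molecules, the standard state is the reference concentration at which the free energy of a species is quoted, a molar scale in place of a gas pressure. With the low modes treated after Grimme, the molar state comes to a barrier of 33.2 kcal/mol at ωB97M-V/def2-TZVP//B3LYP-D3(BJ)/def2-SVP in the gas phase, in free energy (low modes after Grimme, 1 M), above the separated molecules.

The next variable is the method, on unchanged structures. Keeping the structures of the saddle point and of the minima on both sides as B3LYP-D3(BJ)/def2-SVP gave them, the barrier in electronic energy above the separated molecules in the gas phase is 14.0 kcal/mol at B3LYP-D3(BJ)/def2-SVP, 17.4 kcal/mol at PBE0-D3(BJ)/def2-TZVP, 20.5 kcal/mol at ωB97X-D/6-311+G(d,p), 23.0 kcal/mol at ωB97X-D/def2-TZVP and 21.4 kcal/mol at ωB97M-V/def2-TZVP.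

A continuum medium comes last. With acetonitrile as the medium, the barrier, counted from the separated molecules, moves by 0.9 kcal/mol on the way from the gas phase into the SMD (solvation model based on density) continuum model of acetonitrile, at B3LYP-D3(BJ)/def2-SVP, in electronic energy: the two values count as about the same.

There remains the place where the step leads. The path reaches a reaction energy of -21.0 kcal/mol at ωB97M-V/def2-TZVP//B3LYP-D3(BJ)/def2-SVP in the gas phase, in electronic energy, between the minima at the two ends of the path. The two sides have a reaction energy of -27.5 kcal/mol at ωB97M-V/def2-TZVP//B3LYP-D3(BJ)/def2-SVP in the gas phase, in electronic energy, between the separate, relaxed molecules of the two sides. The blind forecast of -28.0 kcal/mol for the reaction energy in electronic energy between the separate, relaxed molecules of the two sides at ωB97M-V/def2-TZVP//B3LYP-D3(BJ)/def2-SVP in the gas phase proved 0.5 kcal/mol too low, which counts as a hit.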